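`O=[C:5]=[CH:2]F.FC[CH:4]=[O:7]>>O=[C:5]1[C@H:2](F)[C@@H:4](CF)[O:7]1`

`C[CH:2]=[C:5]=O.FC[CH:4]=[O:7]>>C[C@@H:2]1[C:5](=O)[O:7][C@H:4]1CF`

Read from left to right, both reactions drawn here are of one class: each is a [2+2] cycloaddition of a ketene with a carbonyl compound to a beta-lactone.

In both reactions the second molecule is one aldehyde, fluoroacetaldehyde: its carbonyl carbon C4 bears hydrogen and a fluoromethyl group, and its carbonyl oxygen is O7. Both ketenes likewise place a central carbon C5, which carries the terminal oxygen, beside C2, which bears one hydrogen. Between ketene and aldehyde, C2-C4 forms and C5-O7 forms, and the double bonds C2-C5 and C4-O7 each drop to a single bond. The one group that is changed stands on C2, an atom that gains a bond: fluorine in the fluoro member, whose ketene is fluoroketene, and a methyl group in the methyl member, whose ketene is methylketene. Each product is a beta-lactone, a four-membered ring of three carbons and one oxygen. Its ring runs C2, C4, O7, C5, with the varied group on C2 and the fluoromethyl group on C4.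

A gap is called only where it is larger than 1.0 kcal/mol; no structure is optimised anew for either level: the geometries are those of B3LYP-D3(BJ)/def2-SVP; the numbers compared are electronic energies in the gas phase; for either member a barrier is the height above the separated molecules.

At B3LYP-D3(BJ)/def2-SVP, the fluoro member has a barrier of 8.7 kcal/mol and the methyl member one of 18.9 kcal/mol; the gap is 10.2 kcal/mol, and the lower barrier is the fluoro member's.

At ωB97M-V/def2-TZVP one finds a barrier of 12.7 kcal/mol for the fluoro member and of 22.2 kcal/mol for the methyl member, a gap of 9.5 kcal/mol with the fluoro member as the lower.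

With the change of level the fluoro member's barrier moves by +4.0 kcal/mol and the methyl member's by +3.3 kcal/mol; taken as the methyl member's barrier less the fluoro member's, the gap is +10.2 kcal/mol at B3LYP-D3(BJ)/def2-SVP and +9.5 kcal/mol at ωB97M-V/def2-TZVP, a move of 0.7 kcal/mol.

Across 461 counted pairs of 357 reactions in this class, the median size of a barrier's move is 4.7 kcal/mol, that of a gap's move 0.7 kcal/mol; 1.5 kcal/mol or less holds for eight of ten gaps; where the gap is called at B3LYP-D3(BJ)/def2-SVP, in 338 pairs, the order holds at ωB97M-V/def2-TZVP in 306, turns in 4 and is too close to call in 28; this pair is one of those counted.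

Where a further pair of the class comes in, the gap at B3LYP-D3(BJ)/def2-SVP stands for the gap at ωB97M-V/def2-TZVP, give or take 1.5 kcal/mol in eight cases of ten; the barriers themselves move at least twice as far: 4.7 kcal/mol in the median against 0.7 kcal/mol; what is counted is how the change of level carries through a pair, not the error of either level.

This pair's own move of the gap, 0.7 kcal/mol, lies within the 1.5 kcal/mol of eight in ten; and the order stands: the lower barrier is the fluoro member's at B3LYP-D3(BJ)/def2-SVP and at ωB97M-V/def2-TZVP.

How often such an estimate holds was counted on some computed cases of the class; for further cases it may hold less often.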